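`C[CH:5]=[N+:6]=[N-:8].CCS(=O)(=O)[C:2]#[N:9]`

Two bonds to make, C5-C2 and N8-N9, on this drawing: `C[CH:5]=[N+:6]=[N-:8].CCS(=O)(=O)[C:2]#[N:9]>>CCS(=O)(=O)[C:2]1=[N:9][N:8]=[N:6][C@H:5]1C`. As drawn, from left to right, this step is a 1,3-dipolar cycloaddition of a diazo compound to a nitrile.

The diazo partner is diazoethane, with C5 doubly bonded to N6 and N6 doubly bonded to the terminal N8; N6 carries a formal plus charge and N8 a formal minus charge. The nitrile partner is ethanesulfonyl cyanide, with the nitrile carbon C2 triply bonded to N9 and singly bonded to the sulfur of the ethylsulfonyl group. The product is a neutral five-membered ring of two carbons and three nitrogens. C5-C2 joins the two carbons, and N8-N9 joins the two terminal nitrogens. No pair of atoms is parted as drawn: no bond is gone outright, and the losses are in bond multiplicity. C5-N6 drops to a single bond. C2-N9 is triple on the left and double on the right. The formal charges on N6 and N8 are absent from the product. The ethylsulfonyl group sits on C2, and C5 bears a methyl group and one hydrogen. In the product, C5 is a stereocentre, drawn as one configuration. N8 and N9 bear no substituent.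

Electronic energies in the gas phase are used throughout; only the level of the energy changes: the geometries are those of B3LYP-D3(BJ)/def2-SVP; a reaction energy is the difference between the separate, relaxed molecules of the two sides. This step's reaction energy reads -26.7 kcal/mol at B3LYP-D3(BJ)/def2-SVP and -21.3 kcal/mol at B3LYP-D3(BJ)/def2-TZVP; that is a shift of +5.4 kcal/mol. Among the 63 steps counted for this class, the median shift is +4.6 kcal/mol and eight of ten fall between +3.6 kcal/mol and +6.5 kcal/mol; among those counted, this step lies inside that span. For a further step in this class, the class's rule gives its reaction energy at B3LYP-D3(BJ)/def2-TZVP as the one at B3LYP-D3(BJ)/def2-SVP plus 4.6 kcal/mol, give or take 1.9 kcal/mol, as far as that span reaches from the median; what the margin covers is the shift's spread among the counted steps, not the error of either level. For this step the rule yields -26.7 kcal/mol plus 4.6 kcal/mol, that is -22.1 kcal/mol, against -21.3 kcal/mol at B3LYP-D3(BJ)/def2-TZVP; 0.8 kcal/mol apart, inside the margin.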